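The reactant `CCC(=O)[C:8]1=[CH:7][S:4][C@H:1]1C` holds a ring of four atoms. C1 carries a methyl group and a hydrogen, and it is bonded to S4 and to C8. C8 carries a carbonyl group that bears an ethyl group, and it is double-bonded to C7. C7 carries a hydrogen and is bonded to S4.

What happens to this ring? The step as drawn is `CCC(=O)[C:8]1=[CH:7][S:4][C@H:1]1C>>CCC(=O)/[C:8]([CH:7]=[S:4])=[CH:1]\C`. As drawn, from left to right, this step is a four-electron ring opening of a 2H-thiete. S4-C1 breaks. C7-C8 drops to a single bond. S4-C7 rises to a double bond. C8-C1 rises to a double bond. The product `C/C=C(/C=S)C(=O)CC` has an open chain with a carbon-sulfur double bond at its end.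

How high is the saddle point between these two structures, and what becomes of that height as the kind of energy changes? The level is ωB97M-V/def2-TZVP//B3LYP-D3(BJ)/def2-SVP in the gas phase, the energies are given in electronic energy and a barrier is counted from the reactant at its lowest located minimum, unless something else is named. The ring opening has a barrier that comes to 26.6 kcal/mol in electronic energy above the reactant at its lowest located minimum at ωB97M-V/def2-TZVP//B3LYP-D3(BJ)/def2-SVP in the gas phase.

What does the vibrational ground level change? Zero-point energy is the vibrational energy that a molecule keeps even at the bottom of its potential well. With this term included, the step has a barrier that comes to 25.3 kcal/mol in electronic energy with zero-point energy above the reactant at its lowest located minimum at ωB97M-V/def2-TZVP//B3LYP-D3(BJ)/def2-SVP in the gas phase. Counted as a shift, the barrier, counted from the reactant at its lowest located minimum, falls by 1.3 kcal/mol when electronic energy with zero-point energy takes the place of electronic energy at B3LYP-D3(BJ)/def2-SVP in the gas phase.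

And enthalpy? The same saddle point stands at a barrier that comes to 25.2 kcal/mol in enthalpy above the reactant at its lowest located minimum at ωB97M-V/def2-TZVP//B3LYP-D3(BJ)/def2-SVP in the gas phase. As a shift, the barrier, counted from the reactant at its lowest located minimum, falls by 1.4 kcal/mol when enthalpy takes the place of electronic energy at B3LYP-D3(BJ)/def2-SVP in the gas phase.

Where does free energy place it? The harmonic treatment gives a barrier that comes to 25.2 kcal/mol in free energy (harmonic, 1 atm) above the reactant at its lowest located minimum at ωB97M-V/def2-TZVP//B3LYP-D3(BJ)/def2-SVP in the gas phase. For this kind of energy too, the barrier, counted from the reactant at its lowest located minimum, falls by 1.4 kcal/mol when free energy (harmonic, 1 atm) takes the place of electronic energy at B3LYP-D3(BJ)/def2-SVP in the gas phase.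

How does the treatment of low modes enter? The step then has a barrier that comes to 25.2 kcal/mol in free energy (low modes after Grimme, 1 atm) above the reactant at its lowest located minimum at ωB97M-V/def2-TZVP//B3LYP-D3(BJ)/def2-SVP in the gas phase.

What remains is the standard state. The harmonic treatment now gives a barrier that comes to 25.2 kcal/mol in free energy (harmonic, 1 M) above the reactant at its lowest located minimum at ωB97M-V/def2-TZVP//B3LYP-D3(BJ)/def2-SVP in the gas phase. The treatment of low modes gives a barrier that comes to 25.2 kcal/mol in free energy (low modes after Grimme, 1 M) above the reactant at its lowest located minimum at ωB97M-V/def2-TZVP//B3LYP-D3(BJ)/def2-SVP in the gas phase.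

Where does the step lead? The ring opening has a reaction energy that comes to 4.6 kcal/mol in electronic energy between the minima at the two ends of the path at ωB97M-V/def2-TZVP//B3LYP-D3(BJ)/def2-SVP in the gas phase. The path has a reaction energy that comes to 0.0 kcal/mol in electronic energy between the minima at the two ends of the path at B3LYP-D3(BJ)/def2-SVP in the gas phase.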